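The forecaster thought of the three-membered ring of `CC(C)[C:3]1(C)[O:4][NH:6]1` as a small ring that opens thermally to the open-chain product `CC(C)/[C:3](C)=[NH+:6]\[O-:4]`. As drawn, C3, O4 and N6 make up that ring, C3 carries a methyl group and an isopropyl group, and N6 carries one hydrogen. In the product C3-O4 breaks, while C3-N6 rises to a double bond and oxygen stays attached to nitrogen with a formal negative charge.

The forecaster pictured the emptying orbital on carbon aligning with the lone pair on nitrogen as the carbon-oxygen bond stretches, and it reasoned that oxygen would take the electron pair of the breaking bond. The forecaster argued that the two alkyl groups on C3 should support the developing positive character there, so the barrier should come out below that of an unsubstituted ring. The forecaster judged that the lone hydrogen on nitrogen would offer no further help to the nitrogen lone pair. Opening of the small ring was expected to assist, yet the forecaster assumed that the new pi bonding at the transition state would repay only part of the cost of the carbon-oxygen sigma bond. For the geometry, the forecaster expected the breaking bond to be stretched beyond its ring length but not yet at the separation of the open product. The forecaster reasoned that bond breaking and bond making would develop in step, so the transition state should lie in the middle of the path.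

Now the calculation, beginning with geometry. The optimised ring has C3-O4 at 1.40 Å at the reactant end of the path. The saddle point, where the reacting atoms form a ring of three atoms, has C3-O4 at 2.02 Å at the transition state; the forecast of 1.95 Å for C3-O4 is 0.07 Å shorter than the calculated value and counts as a hit.

How the electrons are distributed at that point is the next question, and a convention is needed: by bond order is meant the Wiberg bond order in the IAO basis, by charge the IAO charge, at B3LYP-D3(BJ)/def2-SVP. The saddle point shows a bond order of 0.41 for C3-O4 at the transition state, beside a bond order of 1.33 for C3-N6 and a bond order of 1.02 for N6-O4. Oxygen carries -0.34 e on O4 at the reactant end of the path and then -0.55 e on O4 at the transition state. Carbon carries 0.32 e on C3 at the reactant end of the path and then 0.32 e on C3 at the transition state. As to the course of the opening, the path has a single stage, and C3-O4 stands at 89% of its change in bond order at the transition state. On the position of the saddle point along the path, the blind forecast that the transition state would be central does not hold: this is a late transition state.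

The energies remain. For these, what follows is electronic energy at ωB97M-V/def2-TZVP on geometries from B3LYP-D3(BJ)/def2-SVP in the gas phase wherever nothing else is named, with each barrier counted from the minimum at the reactant end of the path. The two ends of the path are linked by a reaction energy in electronic energy between the minima at the two ends of the path at ωB97M-V/def2-TZVP//B3LYP-D3(BJ)/def2-SVP in the gas phase that comes to -3.2 kcal/mol. The opening of the ring has a 43.1 kcal/mol barrier in electronic energy above the minimum at the reactant end of the path at ωB97M-V/def2-TZVP//B3LYP-D3(BJ)/def2-SVP in the gas phase. The blind forecast of 32.0 kcal/mol for the barrier in electronic energy above the minimum at the reactant end of the path at ωB97M-V/def2-TZVP//B3LYP-D3(BJ)/def2-SVP in the gas phase lies 11.1 kcal/mol under the calculated value.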